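`CCOC(=O)/[CH:1]=[CH:7]\[CH2:9][O:8][C:6]#[N:5]>>CCOC(=O)[C@H:1]([CH:7]=[CH2:9])[N:5]=[C:6]=[O:8]`

`CC(C)O/[CH:1]=[CH:7]\[CH2:9][O:8][C:6]#[N:5]>>CC(C)O[C@@H:1]([CH:7]=[CH2:9])[N:5]=[C:6]=[O:8]`

The two reactions shown share their class: either one, taken from left to right as drawn, is a [3,3]-sigmatropic rearrangement of an allylic cyanate or thiocyanate to an isocyanate or isothiocyanate.

One group is changed between the two: the ethoxycarbonyl member has an ethoxycarbonyl group where the isopropoxy member has an isopropoxy group. On the left-hand side of each stands an open chain: C1 double-bonded to C7, C7 joined to the methylene carbon C9, C9 to O8, and O8 to C6, which ends the chain as a cyano group with N5. On the right-hand side stands an isocyanate: C1 is a saturated carbon carrying N5, the atoms N5, C6 and O8 make up the isocyanate group, and C7 and C9 make up a vinyl group on C1. In both members the right-hand side has a new bond N5-C1, and O8-C9 is lost. C7-C1 drops to a single bond and C9-C7 rises to a double bond. C6-O8 rises to a double bond, and N5-C6, a triple bond on the left-hand side, is a double bond on the right-hand side. The changed group sits on C1 on both sides, directly on an atom whose bonds change: on the left-hand side on a carbon of the double bond, on the right-hand side on the carbon that holds N5. The ethoxycarbonyl group is attached through its carbonyl carbon, the isopropoxy group through its oxygen.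

The same structures, those optimised at B3LYP-D3(BJ)/def2-SVP, are used at both levels; two reaction energies within 1.0 kcal/mol of each other are too close to call; otherwise the more negative one is named as the lower; gas phase and electronic energy are common to the four reaction energies; a reaction energy is, for both members, the difference between the reactant and the product, each at its lowest located minimum, left-hand side subtracted from right-hand side.

Taken at M06-2X/def2-TZVP, the reaction energy is -25.5 kcal/mol in the ethoxycarbonyl member's case and -21.4 kcal/mol in the isopropoxy member's; the ethoxycarbonyl member's reaction energy is the lower of the two, by 4.1 kcal/mol.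

At ωB97M-V/def2-TZVP the reaction energy of the ethoxycarbonyl member is -26.9 kcal/mol and that of the isopropoxy member -23.0 kcal/mol; the two differ by 3.9 kcal/mol, with the ethoxycarbonyl member the lower.

Run the isopropoxy member's reaction forwards and the ethoxycarbonyl member's backwards, on paper: the energy of that exchange is the isopropoxy member's reaction energy less the ethoxycarbonyl member's.

The step from M06-2X/def2-TZVP to ωB97M-V/def2-TZVP changes the reaction energy of the ethoxycarbonyl member by -1.4 kcal/mol and that of the isopropoxy member by -1.6 kcal/mol; the difference was +4.1 kcal/mol and becomes +3.9 kcal/mol: a change of 0.2 kcal/mol.

The count for this class covers 206 pairs built from 148 reactions: one reaction energy shifts by 1.7 kcal/mol and a pair's difference by 0.4 kcal/mol (median sizes); in eight pairs out of ten the difference changes by 0.7 kcal/mol at most; ranking is possible at M06-2X/def2-TZVP for 148 pairs: at ωB97M-V/def2-TZVP the ranking comes out the same in 142, opposite in none, too close to call in 6; this pair is part of that count.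

For one more pair from the class, take the difference at ωB97M-V/def2-TZVP to be its value at M06-2X/def2-TZVP: within 0.7 kcal/mol of that value eight times out of ten; the ranking is kept in 142 of 148 ranked pairs; the 0.4 kcal/mol of a difference compares with 1.7 kcal/mol for a reaction energy on its own: at least double; the accuracy of either level is not what these counts test.

For this pair the rule is off by 0.2 kcal/mol, a miss within the 0.7 kcal/mol that covers eight pairs in ten; at M06-2X/def2-TZVP as at ωB97M-V/def2-TZVP, the lower reaction energy belongs to the ethoxycarbonyl member.

How often such an estimate holds was counted on some computed cases of the class; for further cases it may hold less often.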